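`[CH:4]#[N+:6][NH-:1].COC(=O)O[CH:5]=[CH2:3]`

The bonds to make are C4-C3 and N1-C5, in this reaction: `[CH:4]#[N+:6][NH-:1].COC(=O)O[CH:5]=[CH2:3]>>COC(=O)O[C@@H:5]1[NH:1][N:6]=[CH:4][CH2:3]1`. The step drawn here, read from left to right, is a 1,3-dipolar cycloaddition of a nitrile imine to an alkene.

The three-atom partner is `[CH:4]#[N+:6][NH-:1]`: C4 carries one hydrogen and a triple bond to N6, N6 carries the formal positive charge, and N1 carries one hydrogen and the formal negative charge. The other partner, `[CH2:3]=[CH:5]OC(=O)OC`, is vinyl methyl carbonate: C5 and C3 share a double bond, C3 is a methylene end, and C5 carries one hydrogen and the oxygen of the carbonate group. On the right stands a single molecule, `COC(=O)O[C@H:5]1[CH2:3][CH:4]=[N:6][NH:1]1`, with a ring of five atoms running C5, N1, N6, C4, C3. The new bond C4-C3 joins the carbon end of the three-atom unit to the methylene end. The new bond N1-C5 joins its nitrogen end to the carbon that bears the carbonate group. No pair of atoms is parted outright in the drawing. C3-C5 drops to a single bond. C4-N6, triple on the left, is the one double bond of the ring on the right. The formal charges on N6 and N1 are gone. C5 is now a stereocentre, drawn as one configuration, with the carbonate group on a ring carbon bonded to N1.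

The geometries come from B3LYP-D3(BJ)/def2-SVP and stay the same at both levels; the comparison is of electronic energies in the gas phase; reaction energies are differences between the separate, relaxed molecules of the two sides. This step's reaction energy reads -71.0 kcal/mol at M06-2X/def2-TZVP and -74.4 kcal/mol at ωB97M-V/def2-TZVP: a shift of -3.4 kcal/mol. For this class (323 counted steps), the shift has its median at -3.4 kcal/mol; -4.1 kcal/mol to -2.9 kcal/mol holds eight of ten; this step, one of those counted, lies inside that span. Given a further step of the class, take 3.4 kcal/mol off its reaction energy at M06-2X/def2-TZVP to estimate the one at ωB97M-V/def2-TZVP, give or take 0.7 kcal/mol, as far as that span reaches from the median; the margin is on the shift between the two levels alone, not on how accurate either level is. On this step -71.0 kcal/mol less 3.4 kcal/mol gives -74.4 kcal/mol, which is the value computed at ωB97M-V/def2-TZVP to the tenth.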